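What can be trusted before any energy is on the table? Only the drawing, so begin there: `CC(C)/[CH:9]=[S+:2]/[O-:7].c1cc([C:5]#[CH:4])co1>>CC(C)[C@@H:9]1[S:2][O:7][CH:4]=[C:5]1c1ccoc1`. C9 carries an isopropyl group and one hydrogen, and it is double-bonded to S2. S2 carries O7, with a formal positive charge on S2 and a formal negative charge on O7. On the other molecule, C5 carries a furan ring and C4 is the terminal alkyne carbon, with one hydrogen.

As drawn, from left to right, this step is a 1,3-dipolar cycloaddition of a sulfine (a thiocarbonyl oxide) to an alkyne.

What has to change? Two bonds form, C9-C5 and O7-C4, and the product is drawn as a five-membered ring of C9, S2, O7, C4 and C5. C9-S2 drops to a single bond. C5-C4 is a triple bond in the alkyne and a double bond in the product. At the saddle point the reacting atoms form a ring of five atoms.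

Which structures carry the energies, and where were they found? The saddle point and the minima on both sides were optimised at B3LYP-D3(BJ)/def2-SVP, and every other level is a single point on those structures. The level is B3LYP-D3(BJ)/def2-SVP in the gas phase and the energies are given in electronic energy, unless something else is named; a barrier is counted from the separated molecules.

Before trusting any one barrier, a sceptic asks two things. How far does the barrier of this saddle point differ from level to level, and in which direction? Start with the level that keeps the same basis set: set against B3LYP-D3(BJ)/def2-SVP, B3LYP/def2-SVP//B3LYP-D3(BJ)/def2-SVP raises the barrier, counted from the separated molecules, by 9.6 kcal/mol, both in electronic energy in the gas phase. Now take a level with another functional and another basis set: set against B3LYP-D3(BJ)/def2-SVP, ωB97X-D/def2-TZVP//B3LYP-D3(BJ)/def2-SVP raises the barrier, counted from the separated molecules, by 13.6 kcal/mol, both in electronic energy in the gas phase.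

Those are shifts, and a shift alone leaves the height open. How high does the barrier stand at each level? Keeping the structures of the saddle point and of the minima on both sides as B3LYP-D3(BJ)/def2-SVP gave them, the barrier in electronic energy above the separated molecules in the gas phase is 11.4 kcal/mol at B3LYP-D3(BJ)/def2-SVP, 21.0 kcal/mol at B3LYP/def2-SVP and 25.0 kcal/mol at ωB97X-D/def2-TZVP.

The product side needs the same scrutiny. What does each level give for the whole step? The calculation finds a reaction energy of -66.0 kcal/mol in electronic energy between the separate, relaxed molecules of the two sides at B3LYP-D3(BJ)/def2-SVP in the gas phase. Next comes a reaction energy of -56.4 kcal/mol in electronic energy between the separate, relaxed molecules of the two sides at B3LYP/def2-SVP//B3LYP-D3(BJ)/def2-SVP in the gas phase. Beside these stands a reaction energy of -50.7 kcal/mol in electronic energy between the separate, relaxed molecules of the two sides at ωB97X-D/def2-TZVP//B3LYP-D3(BJ)/def2-SVP in the gas phase.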